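`O=[C:4]=[C:5](Cl)Cl.CCC[C:8]#[C:7]C(F)(F)F`

Look at the reacting atoms as drawn. C4 is the central carbon of the ketene and carries the oxygen, and its neighbour C5 carries two chlorines. On the alkyne, C7 bears the trifluoromethyl group and C8 bears the propyl chain. The reaction as drawn is `O=[C:4]=[C:5](Cl)Cl.CCC[C:8]#[C:7]C(F)(F)F>>CCC[C:8]1=[C:7](C(F)(F)F)[C:5](Cl)(Cl)[C:4]1=O`.

As drawn, from left to right, this step is a [2+2] cycloaddition of a ketene with an alkyne to a cyclobutenone. Two bonds form, C5-C7 and C4-C8. C5-C4 drops to a single bond. C8-C7, drawn triple in the alkyne, stands as a double bond in the product. The product is a four-membered ring.

Before planning around this step, I want to know how hard it is. How high is the barrier? In which kind of energy is it quoted? From which starting point is it counted?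

The level is ωB97M-V/def2-TZVP//B3LYP-D3(BJ)/def2-SVP in the gas phase, the energies are given in electronic energy and a barrier is counted from the separated molecules, unless something else is named. On that convention the saddle point carries a barrier of 22.3 kcal/mol above the separated molecules, in electronic energy at ωB97M-V/def2-TZVP//B3LYP-D3(BJ)/def2-SVP in the gas phase.

Now the kinds of energy, one at a time. Zero-point energy brings a barrier of 22.3 kcal/mol above the separated molecules, in electronic energy with zero-point energy at ωB97M-V/def2-TZVP//B3LYP-D3(BJ)/def2-SVP in the gas phase. Enthalpy brings a barrier of 22.1 kcal/mol above the separated molecules, in enthalpy at ωB97M-V/def2-TZVP//B3LYP-D3(BJ)/def2-SVP in the gas phase.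

The free energy of activation is the free-energy gap between the saddle point and its starting point, the quantity a rate depends on. For this step the calculation arrives at a barrier of 35.3 kcal/mol above the separated molecules, in free energy (harmonic, 1 atm) at ωB97M-V/def2-TZVP//B3LYP-D3(BJ)/def2-SVP in the gas phase. The treatment of the low modes leads to a barrier of 36.3 kcal/mol above the separated molecules, in free energy (low modes after Grimme, 1 atm) at ωB97M-V/def2-TZVP//B3LYP-D3(BJ)/def2-SVP in the gas phase. The standard state is the remaining switch, and the harmonic treatment then stands at a barrier of 33.4 kcal/mol above the separated molecules, in free energy (harmonic, 1 M) at ωB97M-V/def2-TZVP//B3LYP-D3(BJ)/def2-SVP in the gas phase. Grimme's treatment, with the same switch, stands at a barrier of 34.4 kcal/mol above the separated molecules, in free energy (low modes after Grimme, 1 M) at ωB97M-V/def2-TZVP//B3LYP-D3(BJ)/def2-SVP in the gas phase.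

So far each count has begun at the two separated molecules. The two partners can also sit together in a complex at the reactant end of the path, and that minimum is a starting point of its own. Taking it as zero, the saddle point has a barrier of 27.3 kcal/mol above the complex of the two partners, in electronic energy at ωB97M-V/def2-TZVP//B3LYP-D3(BJ)/def2-SVP in the gas phase. The free-energy count from there comes to a barrier of 28.6 kcal/mol above the complex of the two partners, in free energy (harmonic, 1 M) at ωB97M-V/def2-TZVP//B3LYP-D3(BJ)/def2-SVP in the gas phase.

How far apart do the two zeros lie? Counted from the complex of the two partners the barrier in electronic energy at B3LYP-D3(BJ)/def2-SVP in the gas phase is 8.5 kcal/mol higher than counted from the separated molecules. One caution: in a basis of this size each partner borrows the other's basis functions once the two are close, which lowers the complex and the transition state by a few kcal/mol against the separated molecules (basis-set superposition).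

Where does the step lead? The path shows a reaction energy that comes to -49.7 kcal/mol between the minima at the two ends of the path, in electronic energy at B3LYP-D3(BJ)/def2-SVP in the gas phase. The step has a reaction energy that comes to -50.4 kcal/mol between the minima at the two ends of the path, in electronic energy at ωB97M-V/def2-TZVP//B3LYP-D3(BJ)/def2-SVP in the gas phase.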